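Let's walk through this reaction as drawn: `CC[CH:2]=[C:3]=O.FC(F)(F)c1cccc([CH:7]=[O:1])c1>>CC[C@H:2]1[C:3](=O)[O:1][C@H:7]1c1cccc(C(F)(F)F)c1`. What sits on the reacting atoms? Start with the left-hand molecule. C2 carries an ethyl group and a hydrogen, and a double bond joins it to C3. C3 has a second double bond, to an unlabelled oxygen, so this molecule is a ketene, with C3 at the centre of two cumulated double bonds.

Now turn to the aldehyde. C7 carries a hydrogen and a benzene ring, and that ring bears a trifluoromethyl group in the meta position relative to C7. O1 is the carbonyl oxygen, and C7 is its one neighbour. So you have two double bonds to work with, C2-C3 and C7-O1, and four labelled atoms.

What does the product tell you? Walk round its ring. C2 is bonded to C3, C3 to O1, O1 to C7, and C7 back to C2, so the ring has four atoms. Which end of one molecule meets which end of the other? The ketene's outer carbon, C2, bonds to the aldehyde carbon, C7, and the ketene's central carbon, C3, bonds to the aldehyde oxygen, O1.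

And the atoms outside the ring? The unlabelled oxygen stays on C3 as a carbonyl group, and with O1 in the ring, C3 is the carbon of a cyclic ester, a beta-lactone. The ethyl group stays on C2 and the aryl ring stays on C7, so these two groups stand on neighbouring ring atoms. Both C2 and C7 are drawn as stereocentres in the product. Count the changes: two bonds form, and no bond breaks outright.

Now, how high is the barrier to this step?

No structure was relaxed in a solvent: each number there rests on single points at the gas-phase geometries and is set against the gas phase; energies are electronic, at B3LYP-D3(BJ)/def2-SVP, the barrier counted from the complex of the two partners; 0.5 kcal/mol or less counts as about the same. For this step the calculation gives a barrier of 25.4 kcal/mol in the gas phase. For acetonitrile, the conductor-like model lowers the barrier by 0.3 kcal/mol; SMD lowers it by 0.5 kcal/mol: both count as about the same as in the gas phase. For toluene, the conductor-like model lowers the barrier by 0.1 kcal/mol; SMD lowers it by 0.3 kcal/mol: both count as about the same as in the gas phase. Between the two solvents in the conductor-like model the barrier differs by 0.2 kcal/mol, which counts as about the same. The charges are IAO charges. The labelled atoms are C2 and C3 of the ketene and C7 and O1 of the aldehyde group: C2-C7 forms, C3-O1 forms, C2-C3 drops to a single bond and C7-O1 drops to a single bond. The labelled atoms bear about as much charge, whatever its sign, at the transition state as at the reactant end of the path. In every 100 steps computed alike whose labelled atoms bear about as much charge, signs aside, at the transition state, acetonitrile in the conductor-like model lowers the barrier in 47, raises it in 18 and leaves it about the same in 35: this step belongs to the 35 with about the same barrier; in SMD acetonitrile leaves this step's barrier about the same.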